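`CO[C:2](=[O:9])[CH-:1][N+:7]#[C:4]C(C)C`

Start from the left-hand structure and read along its chain. The methyl ester group holds the carbonyl carbon C2, its carbonyl oxygen O9 and a methoxy group. C2 is bonded to C1, which carries one hydrogen and a formal negative charge. C1 is bonded to N7, which carries a formal positive charge. N7 is joined by a triple bond to C4, and C4 bears the isopropyl group. The chain O9, C2, C1, N7, C4 has O9 at one end and C4 at the other.

The reaction as drawn is `CO[C:2](=[O:9])[CH-:1][N+:7]#[C:4]C(C)C>>CO[c:2]1[o:9][c:4](C(C)C)[n:7][cH:1]1`.

As drawn, from left to right, this step is a ring closure of a C-acyl nitrile ylide to an oxazole.

For what comes, bond orders are Wiberg bond orders in the IAO basis.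

The oxazole on the right has a five-membered ring. One new bond is drawn, and it joins the two ends of the chain: C4-O9 forms. In the same step C2-O9 drops to a single bond and C1-C2 rises to a double bond, while C4-N7 is a triple bond on the left and a ring bond on the right. In the ring, O9 lies between C2 and C4, N7 lies between C1 and C4, and C1 lies between C2 and N7. The methoxy group stays on C2, the isopropyl group stays on C4, and the hydrogen stays on C1.

Now the path, from the reactant end onward. The setting, unless another is named: electronic energy, B3LYP-D3(BJ)/def2-SVP, the gas phase, with a barrier measured from the minimum at the reactant end of the path. Along the path the bonds change in one stage.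

The bond to follow is C4-O9, with its two atoms still at the ends of the open chain. 1% into the stretch of the path in which the bonds change, the electronic energy at B3LYP-D3(BJ)/def2-SVP in the gas phase stands at 5.1 kcal/mol above the minimum at the reactant end of the path; C4-O9 is 2.58 Å long (bond order 0.10).

Where does the transition state lie? The transition state comes at 37% of the stretch of the path in which the bonds change.

What do C4 and O9 show at that point? 37% into the stretch of the path in which the bonds change, the electronic energy at B3LYP-D3(BJ)/def2-SVP in the gas phase stands at 7.1 kcal/mol above the minimum at the reactant end of the path; C4-O9 is 2.20 Å long (bond order 0.25).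

How high is the barrier? In the calculation the step has a barrier of 7.1 kcal/mol at B3LYP-D3(BJ)/def2-SVP in the gas phase, in electronic energy, above the minimum at the reactant end of the path. Beside it stands a barrier of 5.3 kcal/mol at ωB97M-V/def2-TZVP//B3LYP-D3(BJ)/def2-SVP in the gas phase, in electronic energy, above the minimum at the reactant end of the path.

Is this transition state early or late? Judged by how far the bond change has come at the transition state, 21% (under 40% early, over 60% late), the transition state is early; the per cent of the stretch says where it lies on the way, which is another measure.

At what point of the stretch does the new bond stand midway in its change? C4-O9 has made half of its change by 64% of the stretch of the path in which the bonds change.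

The atoms to look at once more are C4 and O9, now as members of the ring. 98% into the stretch of the path in which the bonds change, the electronic energy at B3LYP-D3(BJ)/def2-SVP in the gas phase stands at 14.2 kcal/mol below the minimum at the reactant end of the path; C4-O9 is 1.44 Å long (bond order 0.98).

The point at 98% of that stretch is not the path's end: its energy stands 6.2 kcal/mol above the minimum at the product end of the path. The calculation finds a reaction energy of -20.4 kcal/mol at B3LYP-D3(BJ)/def2-SVP in the gas phase, in electronic energy, between the minima at the two ends of the path. B3LYP-D3(BJ)/def2-SVP puts this step's reaction energy too high: on the same geometries ωB97M-V/def2-TZVP gives -28.0 kcal/mol.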